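Notes to self on this pair, structures only to begin with. `[O-:5][N+:2]1=[CH:7]CCCC1` is a six-membered ring with four methylene groups in it. Its reacting atoms sit side by side: C7 carries one hydrogen and a ring methylene and is double-bonded to N2. N2 carries the formal plus charge, another ring methylene and O5, and O5 carries the formal minus charge and nothing else. In `C/[CH:8]=[N:1]/C` the reacting atoms are C8 and N1, double-bonded to each other. C8 carries a methyl group and one hydrogen, and N1 carries a methyl group.

The whole step as drawn: `C1CC[CH:7]=[N+:2]([O-:5])C1.C/[CH:8]=[N:1]/C>>C[C@H:8]1[C@@H:7]2CCCC[N:2]2[O:5][N:1]1C`. As drawn, from left to right, this step is a 1,3-dipolar cycloaddition of a nitrone to an imine. This way round is one of two ways in which these two partners could add; calculation alone does not settle which way such partners take in an experiment.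

Reading the two sides against each other, two bonds form, C7-C8 and O5-N1. C7-N2 drops to a single bond, and C8-N1 drops to a single bond. O5 stays on N2 and ends up between N2 and N1. C7 and C8 are drawn as stereocentres on the right-hand side, and each keeps its hydrogen. The new ring on that side is five-membered and shares one edge with the old six-membered ring.

Conventions for the rest of these notes come next. The setting, unless another is named: electronic energy, B3LYP-D3(BJ)/def2-SVP, the gas phase, with a barrier measured from the complex of the two partners. Also, the charges are IAO charges and the bond orders are of Wiberg's kind, in the IAO basis.

Look at C7 with C8 and O5 with N1. The point at 3% of the stretch of the path in which the bonds change has an electronic energy at B3LYP-D3(BJ)/def2-SVP in the gas phase of 11.8 kcal/mol above the complex of the two partners, with 2.58 Å for C7-C8 (bond order 0.06), 2.57 Å for O5-N1 (0.05).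

Where does the transition state lie? The transition state is reached at 55% of the stretch of the path in which the bonds change.

Is that transition state early or late? Early or late is judged here by the bond orders: on average the two forming bonds have come 49% of their way at the transition state (early under 40%, late over 60%), which makes it central; the place on the way, in per cent of the stretch, is a second measure.

How high does it stand? The calculation gives a 29.3 kcal/mol barrier in electronic energy above the complex of the two partners at B3LYP-D3(BJ)/def2-SVP in the gas phase. Beside it stands a 32.8 kcal/mol barrier in electronic energy above the complex of the two partners at ωB97M-V/def2-TZVP//B3LYP-D3(BJ)/def2-SVP in the gas phase. The shape of this transition state is exo. The path runs in one stage.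

Same two bonds again, C7-C8 and O5-N1. The point at 75% of the stretch of the path in which the bonds change has an electronic energy at B3LYP-D3(BJ)/def2-SVP in the gas phase of 25.3 kcal/mol above the complex of the two partners, with 1.67 Å for C7-C8 (bond order 0.82), 1.94 Å for O5-N1 (0.56). The path goes on beyond the point at 75% of that stretch: the energy there is still 11.4 kcal/mol above the minimum at the product end of the path. Overall the step has a 13.9 kcal/mol reaction energy in electronic energy between the minima at the two ends of the path at B3LYP-D3(BJ)/def2-SVP in the gas phase.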